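`c1cncc([S@@:3]([S:8][CH3:4])=[O:9])c1`

Reacting atoms, as drawn: S3 bears a pyridine ring, attached at a ring carbon one atom removed from the ring nitrogen, and O9 sits on S3 through a double bond. S8 bears a methyl group; C4 is its carbon and H4 is one of its three hydrogens. Drawn out, the step is `c1cncc([S@@:3]([S:8][CH3:4])=[O:9])c1>>[CH2:4]=[S:8].c1cncc([S:3][OH:9])c1`. The step drawn here, read from left to right, is a syn elimination of a thiosulfinate over five centres, giving a thiocarbonyl compound and a sulfenic acid. The left side is one neutral molecule, the thiosulfinate, whose two sulfur atoms are joined by S8-S3, with a stereo mark at S3. The right side is two neutral molecules. One is thioformaldehyde, built from C4, S8 and the two hydrogens that remain on C4. The other is the sulfenic acid, with a hydroxyl group on S3, O9 as its oxygen and H4 as its hydrogen; S3 carries no stereo mark here. New on the product side is H4-O9. Gone are H4-C4 and S8-S3. C4-S8 rises to a double bond. The sulfur-oxygen bond at S3 is drawn double on the left and single on the right. Energies, geometries and harmonic frequencies alike come from B3LYP-D3(BJ)/def2-SVP, gas phase; for both reaction energies the reactant side's energy is taken off the product side's: a difference between the separate, relaxed molecules of the two sides; in this class one molecule becomes two. This step's reaction energy is 19.6 kcal/mol in electronic energy and 17.0 kcal/mol with zero-point energy: a correction of -2.6 kcal/mol. The correction is a change in zero-point energy, the energy that every vibration keeps even at absolute zero: two molecules made from one have fewer vibrations together than the one had. Taking every class together, over 8,144 computed steps in which one molecule becomes two, none larger than 24 non-hydrogen atoms, the corrections have their median at -3.8 kcal/mol; -5.0 kcal/mol to -2.4 kcal/mol holds four in five; without a class to go by, the estimate is the electronic reaction energy less 3.8 kcal/mol, give or take 1.4 kcal/mol. The 83 steps counted for this class have their median correction at -2.5 kcal/mol, and four in five of the corrections lie between -2.8 kcal/mol and -2.0 kcal/mol; this step's own correction lies inside that range. For a further step of the class: take 2.5 kcal/mol off its electronic reaction energy to obtain the one with zero-point energy; margin 0.5 kcal/mol, that range's farthest reach from its median; a margin here is on the correction alone, not on the reaction energy's own accuracy. On this step the coarser rule gives 15.8 kcal/mol against 17.0 kcal/mol computed: 1.2 kcal/mol apart, inside the coarser rule's margin of 1.4 kcal/mol. The class's rule, worked likewise: 19.6 kcal/mol less 2.5 kcal/mol gives 17.1 kcal/mol, 0.1 kcal/mol from the computed 17.0 kcal/mol, inside the class's margin of 0.5 kcal/mol; of the two the class's rule lands nearer.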